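The question: for the step `C/[N:7]=[C:5](C)/[CH:9]=[CH:3]\[O:1][SiH:8](C)C>>C[N:7](/[C:5](C)=[CH:9]\[CH:3]=[O:1])[SiH:8](C)C`, how high is the barrier, and how far does that number differ from level to level on one set of geometries?

The bond N7-Si8 forms and the bond O1-Si8 breaks. The atoms between them change as well: C5-C9 rises to a double bond and C3-O1 rises to a double bond, while N7-C5 drops to a single bond and C9-C3 drops to a single bond. O1, C3, C9, C5 and N7 make up a chain of five atoms, so Si8 leaves one end of that chain and binds at the other. Si8 carries one hydrogen and two methyl groups on both sides of the arrow, and N7 and C5 each keep their methyl group.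

As drawn, from left to right, this step is a 1,5-shift of a silyl group from oxygen to nitrogen.

The saddle point and the minima on both sides were optimised at B3LYP-D3(BJ)/def2-SVP, and every other level is a single point on those geometries. The drawn structures name the bonds and leave the height open. How high is the saddle point at the level of its own geometry? What do the other levels give for that same saddle point? How far does each stand from the first number?

Energies are given in electronic energy at B3LYP-D3(BJ)/def2-SVP in the gas phase, unless something else is named, and a barrier is counted from the reactant at its lowest located minimum. The step has a barrier of 8.4 kcal/mol in electronic energy above the reactant at its lowest located minimum at B3LYP-D3(BJ)/def2-SVP in the gas phase.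

Three further levels stand on these geometries. What does each of them give? Taken in turn, the step has a barrier of 8.2 kcal/mol in electronic energy above the reactant at its lowest located minimum at B3LYP-D3(BJ)/6-31G(d)//B3LYP-D3(BJ)/def2-SVP in the gas phase. Next comes a barrier of 9.3 kcal/mol in electronic energy above the reactant at its lowest located minimum at B3LYP-D3(BJ)/def2-TZVP//B3LYP-D3(BJ)/def2-SVP in the gas phase. Last comes a barrier of 8.1 kcal/mol in electronic energy above the reactant at its lowest located minimum at M06-2X/6-31G(d)//B3LYP-D3(BJ)/def2-SVP in the gas phase.

Now the two ends of the step: what separates the product `C/C(=C/C=O)N(C)[SiH](C)C` from the reactant `C/N=C(C)/C=C\O[SiH](C)C`? The calculation finds a reaction energy in electronic energy between the separate, relaxed molecules of the two sides at B3LYP-D3(BJ)/def2-SVP in the gas phase that comes to 2.0 kcal/mol. Then comes a reaction energy in electronic energy between the separate, relaxed molecules of the two sides at B3LYP-D3(BJ)/6-31G(d)//B3LYP-D3(BJ)/def2-SVP in the gas phase that comes to 2.3 kcal/mol. Next stands a reaction energy in electronic energy between the separate, relaxed molecules of the two sides at B3LYP-D3(BJ)/def2-TZVP//B3LYP-D3(BJ)/def2-SVP in the gas phase that comes to 3.1 kcal/mol. Last stands a reaction energy in electronic energy between the separate, relaxed molecules of the two sides at M06-2X/6-31G(d)//B3LYP-D3(BJ)/def2-SVP in the gas phase that comes to 3.1 kcal/mol.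

What remains is the distance of each barrier from the one at the geometry's own level, taken in the same order of levels.

Set against B3LYP-D3(BJ)/def2-SVP, B3LYP-D3(BJ)/6-31G(d)//B3LYP-D3(BJ)/def2-SVP moves the barrier, counted from the reactant at its lowest located minimum, by 0.2 kcal/mol, which counts as about the same, both in electronic energy in the gas phase. Next, set against B3LYP-D3(BJ)/def2-SVP, B3LYP-D3(BJ)/def2-TZVP//B3LYP-D3(BJ)/def2-SVP moves the barrier, counted from the reactant at its lowest located minimum, by 0.9 kcal/mol, which counts as about the same, both in electronic energy in the gas phase. Lastly, set against B3LYP-D3(BJ)/def2-SVP, M06-2X/6-31G(d)//B3LYP-D3(BJ)/def2-SVP moves the barrier, counted from the reactant at its lowest located minimum, by 0.3 kcal/mol, which counts as about the same, both in electronic energy in the gas phase.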